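`C=[C:2]=[CH:1][C:9](=[C:4]=[NH:8])[N:3](C)N`

Bonds to keep straight for this step: N3-C4 forms, C9-C2 forms, and N3-C9 breaks. The labelled reaction is `C=[C:2]=[CH:1][C:9](=[C:4]=[NH:8])[N:3](C)N>>[H]/[N:8]=[C:4](/[C:9]1=[CH:1][C:2]1=C)[N:3](C)N`.

Reading the reactant `C=[C:2]=[CH:1][C:9](=[C:4]=[NH:8])[N:3](C)N`: C9 carries three things, namely the amino nitrogen N3 (which itself bears a methyl group and a second nitrogen), the allenyl arm through C1, and the cumulated carbon C4 that ends in the imine-type nitrogen N8. In the product `[H]/[N:8]=[C:4](/[C:9]1=[CH:1][C:2]1=C)[N:3](C)N` the nitrogen N3 sits on C4, one atom along from where it started. C9 is now joined to C2, and C2 was already joined to C1, so C9, C1 and C2 make a three-membered ring in the product, with a methylene group still hanging off C2. As drawn, C4-C9 drops to a single bond, C9-C1 rises to a double bond, and C2-C1 drops to a single bond. So an amino shift and a ring closure happen in the same step.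

The saddle point and the minima on either side of it were optimised at B3LYP-D3(BJ)/def2-SVP in the gas phase; the other levels are single points on those structures.

Questions for myself. How high is the barrier for a step that moves a nitrogen and closes a small ring? By how much does that number differ when the energy is evaluated at the other levels? And where does the product minimum lie relative to the reactant minimum?

Convention for these notes: unless something else is named, an energy here is an electronic energy at B3LYP-D3(BJ)/def2-SVP in the gas phase, and a barrier is counted from the minimum at the reactant end of the path.

Shifts come before the absolute values. Taking away the dispersion correction in the name of the level: in electronic energy in the gas phase, the change from B3LYP-D3(BJ)/def2-SVP to B3LYP/def2-SVP//B3LYP-D3(BJ)/def2-SVP raises the barrier, counted from the minimum at the reactant end of the path, by 1.2 kcal/mol. Next the level with the other name and the other basis set: in electronic energy in the gas phase, the change from B3LYP-D3(BJ)/def2-SVP to ωB97M-V/def2-TZVP//B3LYP-D3(BJ)/def2-SVP raises the barrier, counted from the minimum at the reactant end of the path, by 2.0 kcal/mol.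

Now the barriers in that order of levels: keeping the structures of the saddle point and of the minima on both sides as B3LYP-D3(BJ)/def2-SVP gave them, the barrier in electronic energy above the minimum at the reactant end of the path in the gas phase is 60.6 kcal/mol at B3LYP-D3(BJ)/def2-SVP, 61.8 kcal/mol at B3LYP/def2-SVP and 62.7 kcal/mol at ωB97M-V/def2-TZVP.

Reaction energies, same order. At the geometry's own level the calculation gives a reaction energy of 0.2 kcal/mol in electronic energy between the minima at the two ends of the path at B3LYP-D3(BJ)/def2-SVP in the gas phase. The second entry is a reaction energy of 1.1 kcal/mol in electronic energy between the minima at the two ends of the path at B3LYP/def2-SVP//B3LYP-D3(BJ)/def2-SVP in the gas phase. The third entry is a reaction energy of 0.6 kcal/mol in electronic energy between the minima at the two ends of the path at ωB97M-V/def2-TZVP//B3LYP-D3(BJ)/def2-SVP in the gas phase.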